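What changes in this step, and what is its barrier when the calculation is done in two ways?

The structures come first, so read the groups at the reacting atoms straight off the drawing: `FC(F)[C:4]#[N+:5][S-:9].C1C[C:1](=[O:2])CCO1>>FC(F)[C:4]1=[N:5][S:9][C:1]2(CCOCC2)[O:2]1`.

As drawn, from left to right, this step is a 1,3-dipolar cycloaddition of a nitrile sulfide to a carbonyl group.

Take the left-hand molecule. Its reacting atoms run in a line from C4 through N5 to S9. C4 bears a difluoromethyl group, with one hydrogen and two fluorines on its carbon, and a triple bond joins C4 to N5. N5 carries a formal positive charge. S9 is bonded to N5 and to nothing else, and it carries a formal negative charge. The two ends of this three-atom unit are therefore C4 and S9.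

The other molecule is a ketone in a six-membered ring. C1 is the carbonyl carbon and O2 its oxygen, joined to it by a double bond. Each side of C1 carries a chain of two methylene groups, and both chains end at the ring oxygen, which stands across the ring from C1. None of the bonds to that ring oxygen changes.

Two bonds form in this step: C4-O2 and S9-C1. C4-N5 drops from a triple to a double bond, and O2-C1 drops to a single bond. The product has lost both formal charges. What is new in it is a five-membered ring of C4, N5, S9, C1 and O2. C4 keeps the difluoromethyl group, and C1 now bears S9 and O2 and is the spiro atom shared with the six-membered ring.

Electronic energies in the gas phase, barriers from the separated molecules; both levels on geometries from B3LYP-D3(BJ)/def2-SVP.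

-7.2 kcal/mol: by so much this step's barrier moves from B3LYP/def2-SVP, 10.7 kcal/mol, to B3LYP-D3(BJ)/def2-SVP, 3.5 kcal/mol.

Among the 42 steps of its class computed alike the median move is -7.5 kcal/mol; between -8.9 kcal/mol and -5.9 kcal/mol lie eight of ten: this step lies inside that span.

The barrier at B3LYP/def2-SVP with the class's median added came within 1.6 kcal/mol of the barrier at B3LYP-D3(BJ)/def2-SVP in eight of ten or more of these steps: allow for as much on a next step of the class.

For this step the sum is 3.2 kcal/mol and the barrier at B3LYP-D3(BJ)/def2-SVP 3.5 kcal/mol: 0.3 kcal/mol apart, within the allowance; without the median added the miss is 7.2 kcal/mol; this step is itself among the 42 steps counted.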